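`CC(C)[N:3]1[C:4](=O)[CH2:9][C:8]1(C)C`

B: When the group on N3 changes from isopropyl to 4-cyanophenyl and nothing else does, what happens to the barrier for splitting the ring, and what at the transition state goes with it?

A: Start with the isopropyl member, `CC(C)[N:3]1[C:4](=O)[CH2:9][C:8]1(C)C>>CC(C)[N:3]=[C:4]=O.C[C:8](C)=[CH2:9]`. The reactant has a four-membered ring. Going round it, the atoms are N3, C4, C9 and C8. C4 carries the carbonyl oxygen and C8 carries two methyl groups. C9-C4 breaks and C8-N3 breaks. The two fragments are `CC(C)N=C=O` and `C=C(C)C`.

B: And the other member?

A: It starts from `CC1(C)CC(=O)N1c1ccc(C#N)cc1`, with the same ring and the same two bonds breaking: `C[C:8]1(C)[CH2:9][C:4](=O)[N:3]1c1ccc(C#N)cc1>>C[C:8](C)=[CH2:9].N#Cc1ccc([N:3]=[C:4]=O)cc1`. Only the group on N3 differs.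

B: Where does that group sit relative to the reacting atoms?

A: Directly on one of them. C8-N3 breaks at that atom, and the group stays on N3. In the products N3-C4 rises to a double bond and C9-C8 rises to a double bond.

B: Two questions, then. How high is the barrier in each member, and what does each breaking bond do when the group on N3 is changed?

A: For the energies, the level is ωB97M-V/def2-TZVP//B3LYP-D3(BJ)/def2-SVP in the gas phase, the energies are given in electronic energy and a barrier is counted from the reactant at its lowest located minimum, unless something else is named. In the calculation, from the 4-cyanophenyl member to the isopropyl member the barrier in electronic energy above the reactant at its lowest located minimum at ωB97M-V/def2-TZVP//B3LYP-D3(BJ)/def2-SVP in the gas phase goes up by 3.3 kcal/mol, from 49.7 kcal/mol to 53.0 kcal/mol.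

B: Now each transition state. The group stands on N3, and C8-N3 is the bond to ask about next. How long is it in each member?

A: By bond order is meant the Wiberg bond order in the IAO basis, by charge the IAO charge, at B3LYP-D3(BJ)/def2-SVP. For the distance, C8-N3 at the transition state of the 4-cyanophenyl member, 2.45 Å, is longer than that bond at the transition state of the isopropyl member, 2.36 Å.

B: And the other breaking bond, C9-C4, with the carbons of the ring?

A: The two members are about the same in the C9-C4 distance, the charge on C9, the charge on C8 and the charge on C4, all at the transition state.

B: Then N3 itself, the atom that carries the group. What charge does it have?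

A: The optimised structures show N3 with a charge of -0.45 e at the transition state of the 4-cyanophenyl member, and N3 with a charge of -0.47 e at the transition state of the isopropyl member.

B: Within each member, how do the two breaking bonds stand against each other?

A: At the transition state of the 4-cyanophenyl member, C8-N3 is further along than C9-C4, and at the transition state of the isopropyl member, C8-N3 is further along than C9-C4. As for the place on the path, the transition state is late in both members.

B: Where does the step end?

A: At the end of the path, the reaction energy in electronic energy between the separate, relaxed molecules of the two sides at ωB97M-V/def2-TZVP//B3LYP-D3(BJ)/def2-SVP in the gas phase for the isopropyl member, 18.7 kcal/mol, is lower than that for the 4-cyanophenyl member, 21.8 kcal/mol.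

B: Does the barrier go along with the C8-N3 distance at the transition state here?

A: In this pair the lower barrier in electronic energy above the reactant at its lowest located minimum at ωB97M-V/def2-TZVP//B3LYP-D3(BJ)/def2-SVP in the gas phase goes with the longer C8-N3 distance at the transition state.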